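`C[C:2](C#N)=[N+:1]=[N-:8].N#C[C:3]#[C:6]C#N`

Start with the ring of atoms in which the bonds change: at the saddle point the reacting atoms C2, N1, N8, C6 and C3 form a ring of five atoms. Which molecules bring those atoms? Here is the reaction as drawn: `C[C:2](C#N)=[N+:1]=[N-:8].N#C[C:3]#[C:6]C#N>>C[C@:2]1(C#N)[N:1]=[N:8][C:6](C#N)=[C:3]1C#N`. The step drawn here, read from left to right, is a 1,3-dipolar cycloaddition of a diazo compound to an alkyne.

Take the diazo compound on the left. What do you see at C2? A carbon with a methyl group and a cyano group, joined by a double bond to N1. N1 carries the formal plus charge and is joined by a double bond to N8, the terminal nitrogen, which carries the formal minus charge. The reacting chain of this molecule is C2, N1 and N8, and its two ends are C2 and N8.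

Now the alkyne. C3 and C6 are joined by a triple bond, and each of them bears a cyano group, so both ends of that triple bond carry the same group.

Which end meets which? Read the labels. C2-C3 forms, a new bond from the diazo carbon to one alkyne carbon. N8-C6 forms, a new bond from the terminal nitrogen to the other alkyne carbon. And the bonds already there? C2-N1 drops to a single bond, and C3-C6 drops to a double bond.

What is new in the product? A five-membered ring with no formal charges, in which C2 is a ring carbon with four single bonds, drawn as a stereocentre and bearing its methyl and cyano groups, while C3 and C6 each bear a cyano group.

B3LYP-D3(BJ)/def2-SVP, gas phase, for energies, geometries and harmonic frequencies alike; in this class two molecules meet at the saddle point, and both barriers count from the separated molecules. Zero-point energy is what a molecule's vibrations keep at absolute zero; a barrier takes in its change from starting point to saddle point. The barrier goes from 10.5 kcal/mol in electronic energy to 11.0 kcal/mol with zero-point energy: by +0.5 kcal/mol. 227 reactions of the class are counted: their median correction is +0.8 kcal/mol, and four of five run from +0.5 kcal/mol to +1.2 kcal/mol. What to try on a further reaction of the class: add 0.8 kcal/mol, allow a margin of 0.4 kcal/mol; at least four cases in five stayed inside that. Here: 10.5 kcal/mol plus 0.8 kcal/mol makes 11.3 kcal/mol, against 11.0 kcal/mol computed: 0.3 kcal/mol apart, inside the margin.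

How often such an estimate holds was counted on some computed cases of the class; for further cases it may hold less often.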